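The ring of `COc1ccc(-[n:4]2[n:5][n:9][c:3](C)[n:1]2)cc1` has five atoms, four nitrogens and one carbon. A methoxyphenyl group sits on N4 and a methyl group on C3; N1 lies between these two substituted atoms, while N5 and N9, bonded to each other, carry no substituent and complete the ring. The step as drawn is `COc1ccc(-[n:4]2[n:5][n:9][c:3](C)[n:1]2)cc1>>COc1ccc([N-:4][N+:1]#[C:3]C)cc1.[N:5]#[N:9]`. As drawn, from left to right, this step is a loss of dinitrogen from a 2-substituted tetrazole to a nitrile imine. Two ring bonds break, C3-N9 and N4-N5, each with one end on a substituted atom. N5 and N9 leave as `N#N`, and the chain of C3, N1 and N4 remains, with the methyl group at one end and the methoxyphenyl group at the other. In the drawn product, C3 and N1 are joined by a triple bond, N1 carries a formal positive charge and N4 a formal negative one.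

The saddle point and the minima on both sides were optimised at B3LYP-D3(BJ)/def2-SVP in the gas phase; every other level named here is a single point on those structures. How high is the barrier of this step, what reaction energy belongs to it, and how far do these numbers differ from level to level? What follows is electronic energy at B3LYP-D3(BJ)/def2-SVP in the gas phase, with each barrier counted from the minimum at the reactant end of the path, wherever nothing else is named. The optimised structures give a 40.1 kcal/mol barrier in electronic energy above the minimum at the reactant end of the path at B3LYP-D3(BJ)/def2-SVP in the gas phase. Beside it stands a reaction energy of 20.4 kcal/mol in electronic energy between the minima at the two ends of the path at B3LYP-D3(BJ)/def2-SVP in the gas phase.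

The first single point keeps the basis set and omits the dispersion term. It yields a 40.0 kcal/mol barrier in electronic energy above the minimum at the reactant end of the path at B3LYP/def2-SVP//B3LYP-D3(BJ)/def2-SVP in the gas phase. Its companion is a reaction energy of 18.9 kcal/mol in electronic energy between the minima at the two ends of the path at B3LYP/def2-SVP//B3LYP-D3(BJ)/def2-SVP in the gas phase. From B3LYP-D3(BJ)/def2-SVP to B3LYP/def2-SVP//B3LYP-D3(BJ)/def2-SVP the barrier, counted from the minimum at the reactant end of the path, moves by 0.1 kcal/mol: the two values count as about the same; both barriers are in electronic energy in the gas phase.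

What does a change of basis set alone do to these numbers? The calculation gives a 36.7 kcal/mol barrier in electronic energy above the minimum at the reactant end of the path at B3LYP-D3(BJ)/def2-TZVP//B3LYP-D3(BJ)/def2-SVP in the gas phase. The matching figure for the two ends is a reaction energy of 14.7 kcal/mol in electronic energy between the minima at the two ends of the path at B3LYP-D3(BJ)/def2-TZVP//B3LYP-D3(BJ)/def2-SVP in the gas phase. From B3LYP-D3(BJ)/def2-SVP to B3LYP-D3(BJ)/def2-TZVP//B3LYP-D3(BJ)/def2-SVP the barrier, counted from the minimum at the reactant end of the path, falls by 3.4 kcal/mol; both barriers are in electronic energy in the gas phase.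

Two levels remain, each with another functional and another basis set. What do they give for the same structures? The first brings a 46.1 kcal/mol barrier in electronic energy above the minimum at the reactant end of the path at M06-2X/6-311+G(d,p)//B3LYP-D3(BJ)/def2-SVP in the gas phase. Next to it stands a reaction energy of 19.4 kcal/mol in electronic energy between the minima at the two ends of the path at M06-2X/6-311+G(d,p)//B3LYP-D3(BJ)/def2-SVP in the gas phase. From B3LYP-D3(BJ)/def2-SVP to M06-2X/6-311+G(d,p)//B3LYP-D3(BJ)/def2-SVP the barrier, counted from the minimum at the reactant end of the path, rises by 6.0 kcal/mol; both barriers are in electronic energy in the gas phase. The second brings a 46.4 kcal/mol barrier in electronic energy above the minimum at the reactant end of the path at PBE0-D3(BJ)/def2-TZVP//B3LYP-D3(BJ)/def2-SVP in the gas phase. Its companion is a reaction energy of 26.8 kcal/mol in electronic energy between the minima at the two ends of the path at PBE0-D3(BJ)/def2-TZVP//B3LYP-D3(BJ)/def2-SVP in the gas phase. From B3LYP-D3(BJ)/def2-SVP to PBE0-D3(BJ)/def2-TZVP//B3LYP-D3(BJ)/def2-SVP the barrier, counted from the minimum at the reactant end of the path, rises by 6.3 kcal/mol; both barriers are in electronic energy in the gas phase.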